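`NC1N[C:1](=O)[NH:4][CH:9]=[CH:3]1`

I list the bonds that have to change. C1-C3 forms. N4-C1 breaks. That is the whole of the making and breaking; the other two bonds on my list only change their order.

I start from `NC1N[C:1](=O)[NH:4][CH:9]=[CH:3]1`. It is a ring of six atoms as drawn. C1 is the carbonyl carbon and it carries a nitrogen on each side. One of them is N4, which bears a hydrogen and is joined to C9. C9 is drawn with a double bond to C3. C3 is joined to the carbon that holds the amino group, and that carbon is joined to the other ring nitrogen, which leads back to C1.

Now I move C1. It lets go of N4 and takes hold of C3. What remains in the ring? C1, C3, the carbon with the amino group, and the nitrogen between that carbon and C1. So the product `[H]/[N:4]=[CH:9]/[CH:3]1C(N)N[C:1]1=O` has a ring of four atoms as drawn, with the carbonyl group still on C1. N4 and C9 are now outside that ring, hanging on C3. N4-C9 rises to a double bond. C9-C3 drops to a single bond. N4 keeps its hydrogen, so the side chain ends in an imine.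

I look at the atoms that take part: C1, N4, C9, C3. At the saddle point the reacting atoms form a ring of four atoms. C1 travels from one end of the chain N4, C9, C3 to the other end.

The saddle point and the minima on both sides of it were optimised at B3LYP-D3(BJ)/def2-SVP in the gas phase. Every other level is a single point on those structures.

My questions are these. How high is the barrier at the level of the geometries? What do the three other levels give for the same step? What is the energy of the product end against the reactant end at each level? And how far is each barrier from that of the geometries' own level?

I fix the convention: energies are given in electronic energy at B3LYP-D3(BJ)/def2-SVP in the gas phase, unless something else is named, and a barrier is counted from the minimum at the reactant end of the path.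

Barriers come next, one level after another: keeping the structures of the saddle point and of the minima on both sides as B3LYP-D3(BJ)/def2-SVP gave them, the barrier in electronic energy above the minimum at the reactant end of the path in the gas phase is 82.4 kcal/mol at B3LYP-D3(BJ)/def2-SVP, 82.8 kcal/mol at B3LYP/def2-SVP, 83.9 kcal/mol at M06-2X/def2-TZVP and 81.7 kcal/mol at ωB97M-V/def2-TZVP.

Now the reaction energies. For the geometries' own level I find a 30.2 kcal/mol reaction energy in electronic energy between the minima at the two ends of the path at B3LYP-D3(BJ)/def2-SVP in the gas phase. Next stands a 29.4 kcal/mol reaction energy in electronic energy between the minima at the two ends of the path at B3LYP/def2-SVP//B3LYP-D3(BJ)/def2-SVP in the gas phase. The third level gives a 29.3 kcal/mol reaction energy in electronic energy between the minima at the two ends of the path at M06-2X/def2-TZVP//B3LYP-D3(BJ)/def2-SVP in the gas phase. The fourth yields a 26.8 kcal/mol reaction energy in electronic energy between the minima at the two ends of the path at ωB97M-V/def2-TZVP//B3LYP-D3(BJ)/def2-SVP in the gas phase.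

Now the shifts of the barrier, in the same order. Going from B3LYP-D3(BJ)/def2-SVP to B3LYP/def2-SVP//B3LYP-D3(BJ)/def2-SVP, in electronic energy in the gas phase, moves the barrier, counted from the minimum at the reactant end of the path, by 0.5 kcal/mol, which counts as about the same. Going from B3LYP-D3(BJ)/def2-SVP to M06-2X/def2-TZVP//B3LYP-D3(BJ)/def2-SVP, in electronic energy in the gas phase, raises the barrier, counted from the minimum at the reactant end of the path, by 1.5 kcal/mol. Going from B3LYP-D3(BJ)/def2-SVP to ωB97M-V/def2-TZVP//B3LYP-D3(BJ)/def2-SVP, in electronic energy in the gas phase, moves the barrier, counted from the minimum at the reactant end of the path, by 0.6 kcal/mol, which counts as about the same.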